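`C[c:1]1[n:6][n:4][cH:11][n:7][n:9]1.N#C/[CH:2]=[CH:5]/C(F)(F)F`

Notes to self on this step. In the six-membered ring, C1 carries a methyl group and C11 a hydrogen; N6 and N9 flank C1, while N4 and N7 flank C11. On the alkene, C2 carries a cyano group and C5 a trifluoromethyl group. The reaction as drawn: `C[c:1]1[n:6][n:4][cH:11][n:7][n:9]1.N#C/[CH:2]=[CH:5]/C(F)(F)F>>C[C@:1]12[N:6]=[N:4][C@H:11]([N:7]=[N:9]1)[C@@H:5](C(F)(F)F)[C@@H:2]2C#N`. The step drawn here, read from left to right, is a Diels-Alder reaction of an azine with an alkene or allene. Two bonds form, C1-C2 and C11-C5. C2-C5 drops to a single bond. N6-N4 rises to a double bond, and so does N9-N7.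

The forecaster reasoned that the ring was electron-poor and would want an electron-rich partner. It reasoned that the cyano and trifluoromethyl groups would pull down the alkene's occupied orbital and widen the frontier gap. The forecaster expected a barrier raised by that mismatch, and it expected a further cost as the trifluoromethyl group on C5 closed onto C11. The methyl group on C1 should add to that cost. For the reaction energy, the forecaster reasoned that two new carbon-carbon sigma bonds would outweigh one lost carbon-carbon pi bond and the lost stabilisation of the ring. It expected an exothermic step, tempered by the lost conjugation of the cyano group and by the bicyclic framework.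

Now the energies. Here the level is ωB97M-V/def2-TZVP//B3LYP-D3(BJ)/def2-SVP in the gas phase, energies are told in electronic energy and a barrier is measured from the separated molecules, save where something else is named. The calculation gives an 18.0 kcal/mol barrier at ωB97M-V/def2-TZVP//B3LYP-D3(BJ)/def2-SVP in the gas phase, in electronic energy, above the separated molecules. On the height of this saddle point, the blind forecast of 27.0 kcal/mol for the barrier in electronic energy above the separated molecules at ωB97M-V/def2-TZVP//B3LYP-D3(BJ)/def2-SVP in the gas phase came out 9.0 kcal/mol too high.

Turning to the level of theory, the barrier in electronic energy above the separated molecules in the gas phase, always with the saddle point and the minima on both sides as optimised at B3LYP-D3(BJ)/def2-SVP, comes to 13.5 kcal/mol at B3LYP-D3(BJ)/def2-SVP, 23.6 kcal/mol at B3LYP/6-31G(d), 18.5 kcal/mol at B3LYP-D3(BJ)/def2-TZVP, 13.1 kcal/mol at M06-2X/6-31G(d) and 18.0 kcal/mol at ωB97M-V/def2-TZVP. Taking the shifts one at a time, set against B3LYP-D3(BJ)/def2-SVP, B3LYP/6-31G(d)//B3LYP-D3(BJ)/def2-SVP raises the barrier, counted from the separated molecules, by 10.1 kcal/mol; both barriers are in electronic energy in the gas phase. Next, set against B3LYP-D3(BJ)/def2-SVP, B3LYP-D3(BJ)/def2-TZVP//B3LYP-D3(BJ)/def2-SVP raises the barrier, counted from the separated molecules, by 5.0 kcal/mol; both barriers are in electronic energy in the gas phase. For the third comparison, set against B3LYP-D3(BJ)/def2-SVP, M06-2X/6-31G(d)//B3LYP-D3(BJ)/def2-SVP moves the barrier, counted from the separated molecules, by 0.4 kcal/mol: the two values count as about the same; both barriers are in electronic energy in the gas phase.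

The continuum solvent models come last. Going from the gas phase to a conductor-like polarizable continuum model of acetonitrile at B3LYP-D3(BJ)/def2-SVP, in electronic energy, moves the barrier, counted from the separated molecules, by 0.9 kcal/mol: the two values count as about the same. With the second model of that solvent, going from the gas phase to the SMD (solvation model based on density) continuum model of acetonitrile at B3LYP-D3(BJ)/def2-SVP, in electronic energy, raises the barrier, counted from the separated molecules, by 2.7 kcal/mol. For the other solvent, going from the gas phase to a conductor-like polarizable continuum model of toluene at B3LYP-D3(BJ)/def2-SVP, in electronic energy, moves the barrier, counted from the separated molecules, by 0.5 kcal/mol: the two values count as about the same. Its second model completes the set: going from the gas phase to the SMD (solvation model based on density) continuum model of toluene at B3LYP-D3(BJ)/def2-SVP, in electronic energy, raises the barrier, counted from the separated molecules, by 3.9 kcal/mol.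

Where does the step lead? The path ends with a reaction energy of -16.9 kcal/mol at ωB97M-V/def2-TZVP//B3LYP-D3(BJ)/def2-SVP in the gas phase, in electronic energy, between the minima at the two ends of the path. It also carries a reaction energy of -10.6 kcal/mol at B3LYP-D3(BJ)/def2-SVP in the gas phase, in electronic energy, between the minima at the two ends of the path. The step has a reaction energy of -22.2 kcal/mol at ωB97M-V/def2-TZVP//B3LYP-D3(BJ)/def2-SVP in the gas phase, in electronic energy, between the separate, relaxed molecules of the two sides. The blind forecast of -16.0 kcal/mol for the reaction energy in electronic energy between the separate, relaxed molecules of the two sides at ωB97M-V/def2-TZVP//B3LYP-D3(BJ)/def2-SVP in the gas phase came out 6.2 kcal/mol too high.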